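The reaction as drawn, `CC(=O)[N-:2][N+:7](C)=[CH2:1].C[C:3]#[C:9]CO>>CC(=O)[N:2]1[N:7](C)[CH2:1][C:9](CO)=[C:3]1C`, places an acetyl group on N2, a methyl group on N7, two hydrogens on C1, a methyl group on C3 and a hydroxymethyl group on C9. The step drawn here, read from left to right, is a 1,3-dipolar cycloaddition of an azomethine imine to an alkyne.

The azomethine imine `CC(=O)[N-:2][N+:7](C)=[CH2:1]` offers a chain of three reacting atoms: N2, N7 and C1. N2 is bonded to the carbonyl carbon of the acetyl group and to N7, and it bears a formal negative charge. N7 bears a formal positive charge, carries its methyl group and is joined by a double bond to C1, a methylene end with two hydrogens and no other substituent. The alkyne `C[C:3]#[C:9]CO` has its triple bond between C3 and C9. Neither of these two carbons carries a hydrogen: C3 holds a methyl group, and C9 holds a methylene group that bears the hydroxyl group.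

Two bonds form in the step. C1-C9 is a new bond between the methylene end and the carbon with the hydroxymethyl group. N2-C3 is a new bond between the nitrogen with the acetyl group and the carbon with the methyl group. C1-N7 drops to a single bond. C9-C3 drops from the triple bond of the alkyne to a double bond. The nitrogen-nitrogen bond is present on both sides of the drawing.

The product `CC(=O)[N:2]1[C:3](C)=[C:9](CO)[CH2:1][N:7]1C` contains a ring of five atoms: three carbons and two adjacent nitrogens. Going round that ring, the atoms run N2, N7, C1, C9 and C3, and C3 is bonded back to N2. Each substituent stays on its atom: the acetyl group on N2, the methyl group on N7, the hydroxymethyl group on C9 and the methyl group on C3. C1 keeps its two hydrogens and stands between N7 and C9. The drawn product carries a formal charge on none of its atoms. What the drawing gives is the connectivity at the two ends of the step, and the path between them belongs to the calculation.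

Counted from the complex of the two partners, the energies are electronic, at B3LYP-D3(BJ)/def2-SVP in the gas phase; how far a bond has come is measured by the share made of its change in Wiberg bond order from end to end of the path. 22.8 kcal/mol is the barrier, -44.2 kcal/mol the reaction energy. The saddle point in numbers: C1-C9 2.17 Å (bond order 0.32) and N2-C3 2.43 Å (bond order 0.21). The 57 steps of its class, computed alike, have a median of 24% for how far the two forming bonds have come at the saddle point, and eight of ten lie between 23% and 26%; here it is 26% on the mean: this step lies at the upper edge of that span, within a point of its end. Of these steps the half with a reaction energy of -58.7 kcal/mol or under has its saddle points at a median of 24%, the other half at 25%: within a point of each other: in this class the two halves do not part; this step is of the less downhill half. Beside two other classes computed alike, from the most downhill on, each with its median reaction energy and the median of how far the bonds have come at its saddle points: this step's class, 57 steps: -58.7 kcal/mol, 24%; a [2+2] cycloaddition of a ketene with a carbonyl compound to a beta-lactone, 342 steps: -30.7 kcal/mol, 34%; a 1,5-electrocyclisation of a vinyldiazo compound to a 3H-pyrazole, 58 steps: -2.4 kcal/mol, 41%. In this step's class the bonds have come within 2 points of the class's median in eight of ten or more of the steps: so much to allow for on a next step of the class. At the more reliable ωB97M-V/def2-TZVP the median reaction energy for the 1,5-electrocyclisation of a vinyldiazo compound to a 3H-pyrazole would be about -9 kcal/mol in place of -2.4 kcal/mol.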